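`N(CCC[C@@H]([C:6](=[O:8])[N:7]1[CH2:2][CH2:5][N:4](C(C)=O)[CH2:3][CH2:1]1)NS(=O)(c1cc(C)ccc1)=O)/C(=N/[H])N`

An acetyl group sits on N4, and the acyl carbonyl C6-O8 sits on N7. Beyond C6 lies the stereocentre, which carries a sulfonamide nitrogen bound through sulfur to a methyl-bearing benzene ring, along with a methylene chain ending in a guanidine. The case is this acylated piperazine: `N(CCC[C@@H]([C:6](=[O:8])[N:7]1[CH2:2][CH2:5][N:4](C(C)=O)[CH2:3][CH2:1]1)NS(=O)(c1cc(C)ccc1)=O)/C(=N/[H])N`. No bond forms or breaks: this is a piperazine ring leaving its chair. The moving part is the ring itself, C3-C1-N7-C2-C5-N4, in which C1 and C2 flank N7, while C3 and C5 flank N4. A neural network potential named OrbMol v2 provided the geometries and energies.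

The forecaster began from the ring's amide nitrogens, N7 and N4, and judged both almost flat, each sharing its lone pair with a carbonyl, with no real inversion needed at either during the motion. It reasoned that leaving the chair meant passing through a half-chair-like geometry, with C1, C3, C2 and C5 pushed towards eclipsing about the C1-C3 and C2-C5 bonds, and it took that torsional strain as the main cost, comparable to the cost in a simple carbocycle. It then added that the amide units had to stay conjugated while the ring twisted, which it thought made the ring torsions about N7 and N4 resist change, though that is probably mistaken, as conjugation stiffens the bonds from nitrogen to the carbonyls rather than those in the ring. It also anticipated tightening contacts between each carbonyl substituent and the adjacent ring methylenes, above all at C1 and C2 beside the crowded acyl group on N7. The side chain, it supposed, could hydrogen-bond to O8, but those contacts lay mostly outside the ring and seemed likely to survive the motion, adding only a little. It settled on a barrier a little above the carbocycle value.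

The calculation gives the path definite ends. From the chair the ring passes to a boat-like form. Geometry along the path can be read at both ring nitrogens. The angle sum at N4 is about 355° in the chair, 359° at the transition state and about 360° in the boat-like form, and at the transition state the twist about N7-C6 (zero when flat) comes to about 15°. Barriers count from the first minimum, in gas-phase electronic energy, except where stated. The ring crosses a 5.1 kcal/mol barrier in electronic energy. The barrier belongs to one initial conformer. The same crossing carries a barrier of 6.0 kcal/mol in free energy at 298 K, low modes treated after Grimme. The end lies at -0.7 kcal/mol in electronic energy against the start, which counts as level. In free energy at 298 K the end lies at 0.8 kcal/mol against the start. The potential approximates ωB97M-V/def2-TZVPD. On the barrier in electronic energy the forecaster offered 12.5 kcal/mol, which is 7.4 kcal/mol too high. The inverted chair lies beyond this step and was not computed.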